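In `N#CC[C:4](CC#N)=[S+:5][O-:3].CC[C:8]#[C:1]C>>CC[C:8]1=[C:1](C)[C:4](CC#N)(CC#N)[S:5][O:3]1` the bonds to be made are C4-C1 and O3-C8, and the bonds to be reduced in order, as drawn, are C4-S5 and C1-C8. As drawn, from left to right, this step is a 1,3-dipolar cycloaddition of a sulfine (a thiocarbonyl oxide) to an alkyne.

The sulfine `N#CC[C:4](CC#N)=[S+:5][O-:3]` has a chain of three reacting atoms: C4, S5 and O3. C4 is double-bonded to S5, and S5 is single-bonded to O3. The drawing places a formal positive charge on S5 and a formal negative charge on O3. C4 carries no hydrogen: its two other substituents are identical cyanomethyl groups, each a methylene group joined to a cyano group. Neither cyano group has a bond that changes in this step.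

The alkyne `C[C:1]#[C:8]CC` is a pentyne with an internal triple bond between C1 and C8. Its two ends differ: C1 bears a methyl group and C8 bears an ethyl group. The step as drawn joins C4, the carbon end of the sulfine, to C1, the carbon with the methyl group. It joins O3, the oxygen end, to C8, the carbon with the ethyl group. At the saddle point the reacting atoms C4, S5, O3, C8 and C1 form a ring of five atoms.

In the product `CC[C:8]1=[C:1](C)[C:4](CC#N)(CC#N)[S:5][O:3]1`, what is new is a ring of five atoms closed by C4-C1 and O3-C8. C4-S5 drops to a single bond, and C1-C8 is a double bond. S5 stands uncharged between C4 and O3, and C4 now bears S5, C1 and both cyanomethyl groups.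

In this class two molecules meet at the saddle point; level, geometries and harmonic frequencies: B3LYP-D3(BJ)/def2-SVP; ideal gases, 298.15 K, 1 atm each; barriers count from the separated molecules. Added here are the changes in zero-point energy and thermal enthalpy and the entropy term, which is minus the temperature times the change in entropy. 11.2 kcal/mol in electronic energy, 27.0 kcal/mol in free energy: a correction of +15.8 kcal/mol. The entropy term alone comes to +15.3 kcal/mol: at the saddle point two molecules move as one unit, and free motion has turned into vibration. 615 reactions counted for the class: a median correction of +13.8 kcal/mol, four in five between +12.6 kcal/mol and +15.3 kcal/mol; here it lies over that range. Among these reactions a correction of +13.8 kcal/mol brought the electronic barrier to the one in free energy, within a margin of 1.5 kcal/mol, in at least four cases in five. 11.2 kcal/mol plus 13.8 kcal/mol makes 25.0 kcal/mol; computed: 27.0 kcal/mol; the gap, 2.0 kcal/mol, lies outside the margin. Oxidised sulfur needs a larger basis than def2-SVP. This step's electronic barrier is better taken from ωB97M-V/def2-TZVP, which on the same geometries gives 21.4 kcal/mol.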